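`C[C:4](=[O:1])[C:6](c1cccnc1)=[C:3]=[O:9].CO[C:5]#[CH:10]>>CO[c:5]1[o:1][c:4](C)[c:6](-c2cccnc2)[c:3](=[O:9])[cH:10]1`

`COC(OC)[C:6](=[C:3]=[O:9])[C:4](C)=[O:1].CO[C:5]#[CH:10]>>COC(OC)[c:6]1[c:3](=[O:9])[cH:10][c:5](OC)[o:1][c:4]1C`

Read from left to right, both reactions drawn here are of one class: each is a [4+2] cycloaddition of an alpha-oxoketene with an alkyne to a 4H-pyran-4-one.

The 3-pyridyl member and the dimethoxymethyl member differ in one group, the one on C6. In the 3-pyridyl member that group is a pyridine ring, bonded through a carbon meta to the ring nitrogen; in the dimethoxymethyl member it is one carbon carrying a hydrogen and two methoxy groups. Everything else in the two drawings is the same. The ketene partner has an acetyl group on C6, with C4 as its carbonyl carbon and O1 as its oxygen, and the ketene unit runs from C6 through C3 to O9. The other partner in both is methoxyacetylene: C5 carries the methoxy group, C10 the hydrogen. Two bonds form: O1-C5 and C3-C10. No bond breaks outright. C4-C6 rises to a double bond, O1-C4 drops to a single bond, C6-C3 drops to a single bond, and the triple bond C5-C10 ends as a double bond. The changed group sits on C6, an atom that takes part in neither new bond; C6 stands next to C3, which gains the new bond to C10, and next to C4. Each product is a six-membered ring with one oxygen in it. O1 is the ring oxygen, C3 the ketone carbon holding O9, C5 holds the methoxy group, C4 the methyl group, C10 the hydrogen, and C6 keeps the group that was changed.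

The zero of both barriers is the separated molecules; the numbers compared are barriers at B3LYP-D3(BJ)/def2-SVP in the gas phase; no lower barrier is named where the two lie within 1.0 kcal/mol; no structure is optimised anew for the other kind of energy: geometries and harmonic frequencies are those of B3LYP-D3(BJ)/def2-SVP; 298.15 K and 1 atm, ideal gas, are the conditions of the free energies; the free energy, unlike the electronic energy, counts that two separate molecules give up free motion to reach one saddle point. The 3-pyridyl member comes to a barrier of 5.6 kcal/mol in electronic energy, the dimethoxymethyl member to one of 6.3 kcal/mol, a gap of 0.7 kcal/mol: too close to call. In free energy the calculation gives 18.6 kcal/mol for the 3-pyridyl member and 19.8 kcal/mol for the dimethoxymethyl member: the two lie 1.2 kcal/mol apart, and the 3-pyridyl member has the lower barrier. Going from electronic energy to free energy, the barrier of the 3-pyridyl member moves by +13.0 kcal/mol, that of the dimethoxymethyl member by +13.5 kcal/mol; the gap, the dimethoxymethyl member's barrier less the 3-pyridyl member's, goes from +0.7 kcal/mol to +1.2 kcal/mol: a move of 0.5 kcal/mol. For the 299 pairs counted in this class, which 216 reactions make up, the same change of the kind of energy moves a barrier by 12.7 kcal/mol in the median and a pair's gap by 0.5 kcal/mol, sizes without sign; eight of ten gaps move by 0.8 kcal/mol or less; where the gap is called in electronic energy, in 196 pairs, the order holds in free energy in 170, turns in none and is too close to call in 26; this pair is one of those counted. For a further pair of this class, carry the gap over from electronic energy to free energy unchanged and allow 0.8 kcal/mol, which covers eight cases of ten; a barrier by itself moves by 12.7 kcal/mol in the median, at least twice as far as a gap (0.5 kcal/mol); these numbers leave aside how near the harmonic treatment comes to the truth. The gap of this pair moves by 0.5 kcal/mol, which lies within the 0.8 kcal/mol of eight in ten; the order of the two is too close to call in electronic energy and called in free energy, with the 3-pyridyl member the lower.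

How often such an estimate holds was counted on some computed cases of the class; for further cases it may hold less often.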